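As drawn, `C1O[CH:5]=[N:1][C@H]2C[C@@H]12` carries its reacting atoms side by side in one ring. C5 is doubly bonded to N1, singly bonded to a ring oxygen, and bears the hydrogen H5. N1 is attached on its other side to a ring carbon that also belongs to a fused cyclopropane. The oxygen is linked through a methylene group to the second carbon shared by the two rings. In the product `C1[O+]=[C-:5][NH:1][C@H]2C[C@@H]12` the hydrogen has moved to the neighbouring atom. C5-H5 breaks and N1-H5 forms, and C5 is left with two neighbours only, nitrogen and oxygen, and drawn with a formal negative charge next to a positively charged oxygen. The three atoms C5, N1 and H5 make up the ring of the transition state.

What would one expect from these structures alone? The forecaster reasoned that turning a normally bonded reactant into a species with a divalent carbon should cost much energy. It reasoned that the transition state should therefore lie close to the product, that is, late. The forecaster pictured the hydrogen bridging C5 and N1 in a tight three-centre arrangement with poor overlap, and it expected the barrier to be raised by this. The forecaster assumed a single motion with no intermediate. It also expected the loosening of the hydrogen from carbon to run ahead of its attachment to nitrogen.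

Two conventions are needed for following the path. For the energies, energies are given in electronic energy at B3LYP-D3(BJ)/def2-SVP in the gas phase, unless something else is named, and a barrier is counted from the minimum at the reactant end of the path. For the bonding, by bond order is meant the Wiberg bond order in the IAO basis, by charge the IAO charge.

The path is followed from the reactant end, and the thing to look at is where H5 stands between its two partners. On the way up, 29% into the stretch of the path in which the bonds change, the electronic energy at B3LYP-D3(BJ)/def2-SVP in the gas phase stands at 72.7 kcal/mol above the minimum at the reactant end of the path; N1-H5 is 1.37 Å long (bond order 0.23), C5-H5 is 1.22 Å long (0.65). Where is the top of the profile? According to the calculation, the transition state lies at 43% of the stretch of the path in which the bonds change. The calculation gives for the climb a 76.1 kcal/mol barrier in electronic energy above the minimum at the reactant end of the path at B3LYP-D3(BJ)/def2-SVP in the gas phase. On the same geometries the second method gives a 74.7 kcal/mol barrier in electronic energy above the minimum at the reactant end of the path at ωB97M-V/def2-TZVP//B3LYP-D3(BJ)/def2-SVP in the gas phase. As to the height, the blind forecast of 68.0 kcal/mol for the barrier in electronic energy above the minimum at the reactant end of the path at B3LYP-D3(BJ)/def2-SVP in the gas phase came out 8.1 kcal/mol too low. As to the place of the saddle point, the blind forecast that the transition state would be late does not hold: judged by how far the bond changes have come, the transition state is central.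

Beyond the top the same two distances remain the ones to watch, now on the product side of the profile. There, 70% into the stretch of the path in which the bonds change, the electronic energy at B3LYP-D3(BJ)/def2-SVP in the gas phase stands at 66.1 kcal/mol above the minimum at the reactant end of the path; N1-H5 is 1.10 Å long (bond order 0.69), C5-H5 is 1.45 Å long (0.17).

How are the two changes spread over the path? The calculation locates each by its midpoint: C5-H5 reaches half of its change at 44% of the stretch of the path in which the bonds change, and N1-H5 reaches half of its change at 48% of that stretch. On the number of stages, the blind forecast that the path would run in one stage holds: along the path the bonds change in one stage. On the sequence, the forecast that C5-H5 would change before N1-H5 along the path stays open: the calculation does not settle it.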